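`CC[C@@:6]1(c2cc(F)cc(F)c2)[CH2:5][C:8](=O)[O:2]1>>CC[C:6](c1cc(F)cc(F)c1)=[CH2:5].O=[C:8]=[O:2]`

`CC[C@@:6]1(CC#N)[CH2:5][C:8](=O)[O:2]1>>CC[C:6](CC#N)=[CH2:5].O=[C:8]=[O:2]`

As drawn, from left to right, either reaction is a loss of carbon dioxide from a beta-lactone ([2+2] cycloreversion to an alkene).

Both the 3,5-difluorophenyl member and the cyanomethyl member start from a beta-lactone, a four-membered ring of three carbon atoms and one oxygen atom. The ring runs C6, C5, C8, O2 and back to C6. C8 is the carbonyl carbon, O2 is the ring oxygen joined to it, and C5 is a methylene carbon between C8 and C6. C6 is a quaternary carbon: besides its two ring bonds, it carries an ethyl group, present in both molecules, and one further substituent. In each reaction C5-C8 and C6-O2 break. Neither reaction joins two atoms that were unbonded in the lactone. C5-C6 rises to a double bond. O2-C8 rises to a double bond.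

The one group that is changed is the further substituent on C6. In the 3,5-difluorophenyl member it is a benzene ring, bonded through one ring carbon and bearing fluorine atoms at both meta positions. In the cyanomethyl member it is a methylene carbon bearing a cyano group. This group therefore sits directly on a reacting atom, C6, which loses its bond to O2. The products of each reaction are carbon dioxide, which contains C8 and O2, and an alkene whose methylene end is C5 and whose other alkene carbon, C6, keeps the ethyl group and the changed group.

Both levels use one set of geometries, optimised at B3LYP-D3(BJ)/def2-SVP; two barriers that lie 1.0 kcal/mol or less apart count as too close to call; all barriers here are electronic energies in the gas phase; the zero of both barriers is the reactant at its lowest located minimum.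

At B3LYP/def2-SVP, the 3,5-difluorophenyl member has a barrier of 34.5 kcal/mol and the cyanomethyl member one of 36.6 kcal/mol; the 3,5-difluorophenyl member's is the lower by 2.1 kcal/mol.

For the 3,5-difluorophenyl member the barrier at B3LYP-D3(BJ)/def2-SVP is 34.0 kcal/mol, for the cyanomethyl member it is 35.8 kcal/mol; the 3,5-difluorophenyl member's is the lower by 1.8 kcal/mol.

With the change of level the 3,5-difluorophenyl member's barrier moves by -0.5 kcal/mol and the cyanomethyl member's by -0.8 kcal/mol: the gap (the cyanomethyl member's barrier less the 3,5-difluorophenyl member's) goes from +2.1 kcal/mol to +1.8 kcal/mol and so moves by 0.3 kcal/mol.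

For the 196 pairs counted in this class, which 106 reactions make up, a single barrier moves by a median of 0.7 kcal/mol, the gap of a pair by a median of 0.2 kcal/mol, signs left aside; eight of ten gaps stay within 0.4 kcal/mol; where the gap is called at B3LYP/def2-SVP, in 147 pairs, the order holds at B3LYP-D3(BJ)/def2-SVP in 144, turns in none and is too close to call in 3; this pair is among those counted.

Turning to a further pair of the class, the gap at B3LYP/def2-SVP carries over to B3LYP-D3(BJ)/def2-SVP as it is, within 0.4 kcal/mol in eight cases of ten; against a gap's 0.2 kcal/mol, a barrier's own median move is 0.7 kcal/mol: twice as much or more; how true either level is lies outside these numbers.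

The gap of this pair moves by 0.3 kcal/mol, which lies within the 0.4 kcal/mol that covers eight cases of ten; the 3,5-difluorophenyl member has the lower barrier at B3LYP/def2-SVP and at B3LYP-D3(BJ)/def2-SVP alike: the order holds.

How often such an estimate holds was counted on some computed cases of the class; for further cases it may hold less often.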